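Student: When someone quotes the barrier of this cycloaddition, which number do they mean?

Let us begin with what has to happen to the bonds. In `CC(=O)[C:5]#[N+:6][O-:9].C[CH:8]=[CH2:4]>>CC(=O)[C:5]1=[N:6][O:9][CH2:4][C@H:8]1C` two new bonds are made: C5-C8 forms between the carbon end of `CC(=O)[C:5]#[N+:6][O-:9]` and the methyl-bearing carbon of `[CH2:4]=[CH:8]C`, and O9-C4 forms between the oxide oxygen and the methylene end. As drawn, C5-N6 drops to a double bond and C8-C4 drops to a single bond. The reacting atoms C5, N6, O9, C4 and C8 close a ring of five atoms at the transition state, and the product `CC(=O)[C:5]1=[N:6][O:9][CH2:4][C@H:8]1C` keeps the acetyl group on C5 and the methyl group on C8.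

There is one saddle point, then. How high does it lie, and how does the answer depend on the kind of energy we count in? To speak about height at all we need a convention: energies are given in electronic energy at ωB97M-V/def2-TZVP//B3LYP-D3(BJ)/def2-SVP in the gas phase, unless something else is named, and a barrier is counted from the separated molecules. In that convention the calculation gives a barrier in electronic energy above the separated molecules at ωB97M-V/def2-TZVP//B3LYP-D3(BJ)/def2-SVP in the gas phase that comes to 11.1 kcal/mol.

Now walk through the kinds of energy, one at a time, always for the same saddle point. What does the zero-point energy do? Here going from electronic energy to electronic energy with zero-point energy at B3LYP-D3(BJ)/def2-SVP in the gas phase moves the barrier, counted from the separated molecules, by 1.0 kcal/mol, which counts as about the same. The number you quote then is a barrier in electronic energy with zero-point energy above the separated molecules at ωB97M-V/def2-TZVP//B3LYP-D3(BJ)/def2-SVP in the gas phase that comes to 12.0 kcal/mol. And the thermal terms of the enthalpy? For them, going from electronic energy to enthalpy at B3LYP-D3(BJ)/def2-SVP in the gas phase moves the barrier, counted from the separated molecules, by 0.4 kcal/mol, which counts as about the same. What about the free energy, where two molecules become one species at the saddle point? On this step of the ladder, going from electronic energy to free energy (harmonic, 1 atm) at B3LYP-D3(BJ)/def2-SVP in the gas phase raises the barrier, counted from the separated molecules, by 13.3 kcal/mol. The computed result is a barrier in free energy (harmonic, 1 atm) above the separated molecules at ωB97M-V/def2-TZVP//B3LYP-D3(BJ)/def2-SVP in the gas phase that comes to 24.4 kcal/mol.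

A free energy also carries a standard state. The standard state of a free energy for dissolved species is the reference concentration, by custom one mole per litre, at which every species is counted, in place of the reference pressure used for a gas. With that change of reference alone, the saddle point shows a barrier in free energy (harmonic, 1 M) above the separated molecules at ωB97M-V/def2-TZVP//B3LYP-D3(BJ)/def2-SVP in the gas phase that comes to 22.5 kcal/mol.

One choice remains, namely how the low vibrational modes enter the free energy. With the treatment after Grimme and the one-molar reference, the optimised structures lead to a barrier in free energy (low modes after Grimme, 1 M) above the separated molecules at ωB97M-V/def2-TZVP//B3LYP-D3(BJ)/def2-SVP in the gas phase that comes to 22.7 kcal/mol. Back at the reference pressure of a gas, the same treatment yields a barrier in free energy (low modes after Grimme, 1 atm) above the separated molecules at ωB97M-V/def2-TZVP//B3LYP-D3(BJ)/def2-SVP in the gas phase that comes to 24.6 kcal/mol.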